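`C[C:9]#[N+:1][CH-:8][C:2](Oc1ccccc1)=[CH2:5]>>C[C:9]1=[N:1][CH:8]=[C:2](Oc2ccccc2)[CH2:5]1`

`C[C:9]#[N+:1][CH-:8][C:2](C1CCCC1)=[CH2:5]>>C[C:9]1=[N:1][CH:8]=[C:2](C2CCCC2)[CH2:5]1`

One class holds both reactions shown: taken from left to right as drawn, either one is a 1,5-electrocyclisation of a C-vinyl nitrile ylide.

The phenoxy member and the cyclopentyl member differ in one place: the group on C2, a phenoxy group in the phenoxy member, a cyclopentyl group in the cyclopentyl member. Everything else in the two drawings is identical atom for atom, so these notes on the bonds cover both. On the left-hand side of each stands an open chain: C9, bearing a methyl group, is triply bonded to N1, N1 is bonded to C8, C8 to C2, and C2 is doubly bonded to the terminal methylene carbon C5. N1 carries a formal positive charge and C8 a formal negative one. The right-hand side of each is a neutral ring compound. Its ring has five atoms. The new bond is C9-C5, which closes the ring. No bond between two atoms is gone. C9-N1 is a triple bond on the left and a double bond on the right. C2-C5 drops to a single bond. C8-C2 rises to a double bond. On both sides of each reaction the changed group sits directly on C2: C2 is itself an atom whose bonds change, and it is the neighbour of C5, one end of the new bond. The phenoxy group is attached through its oxygen, the cyclopentyl group through a ring carbon.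

A difference of 1.0 kcal/mol or less is too close to call; above that, the lower reaction energy is the more negative or less positive one; one definition serves both members: right-hand side less left-hand side, taken between the reactant and the product, each at its lowest located minimum; the same structures, those optimised at B3LYP-D3(BJ)/def2-SVP, are used at both levels; what is compared throughout is the electronic reaction energy in the gas phase.

The phenoxy member's reaction energy at B3LYP/def2-SVP amounts to -38.0 kcal/mol, the cyclopentyl member's to -41.1 kcal/mol; the difference comes to 3.1 kcal/mol, and the lower value belongs to the cyclopentyl member.

At B3LYP-D3(BJ)/def2-SVP the reaction energy of the phenoxy member is -38.9 kcal/mol and that of the cyclopentyl member -41.0 kcal/mol; the cyclopentyl member's reaction energy is the lower of the two, by 2.1 kcal/mol.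

On paper, the cyclopentyl member's reaction forwards and the phenoxy member's backwards add up to an exchange, whose energy is the cyclopentyl member's reaction energy less the phenoxy member's.

Between B3LYP/def2-SVP and B3LYP-D3(BJ)/def2-SVP the shifts in reaction energy are -0.9 kcal/mol for the phenoxy member, +0.1 kcal/mol for the cyclopentyl member: the difference goes from -3.1 kcal/mol to -2.1 kcal/mol, a change of 1.0 kcal/mol.

In this class, where 121 pairs of 108 reactions are counted, the median shift of a reaction energy is 0.9 kcal/mol in size, the median change of a difference 0.5 kcal/mol; eight in ten differences change by 0.9 kcal/mol or less; 87 pairs can be ranked at B3LYP/def2-SVP, and at B3LYP-D3(BJ)/def2-SVP the ranking is unchanged in 78, reversed in none and lost, as too close, in 9; this pair is one of the pairs counted for the class.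

If a pair is a new one of this class, take the difference as it stands at B3LYP/def2-SVP and use that value at B3LYP-D3(BJ)/def2-SVP: eight pairs out of ten stay within 0.9 kcal/mol; in 78 of the 87 ranked pairs the lower member stays the same; single reaction energies are shifted more, but less than twice as much: 0.9 kcal/mol against 0.5 kcal/mol in the median; the 0.9 kcal/mol reflects how the differences scatter, not how accurate either level is.

In this pair the difference changes by 1.0 kcal/mol, outside the rule's 0.9 kcal/mol; the cyclopentyl member stays the lower member, at B3LYP/def2-SVP and at B3LYP-D3(BJ)/def2-SVP.

How often such an estimate holds was counted on some computed cases of the class; for further cases it may hold less often.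

With the geometries unchanged, a better level, ωB97M-V/def2-TZVP, gives reaction energies of -47.1 kcal/mol for the phenoxy member and -49.9 kcal/mol for the cyclopentyl member.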